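Which bonds have to be made and broken in `C[N-:2][N+:7]#[C:6]C(F)(F)F.CC(=O)N[CH:4]=[CH2:8]>>CC(=O)N[C@@H:4]1[C:6](C(F)(F)F)=[N:7][N:2](C)[CH2:8]1`, and what barrier does the step have?

Start with the bonds to be made: C6-C4 and N2-C8 are the two that form. The step drawn here, read from left to right, is a 1,3-dipolar cycloaddition of a nitrile imine to an alkene. In the nitrile imine `C[N-:2][N+:7]#[C:6]C(F)(F)F`, N2 carries the formal negative charge and a methyl group, N7 carries the formal positive charge, and C6 carries a trifluoromethyl group, with a triple bond drawn between N7 and C6. In the alkene `CC(=O)N[CH:4]=[CH2:8]`, C4 bears one hydrogen and the nitrogen of an acetylamino group, and C8 is the methylene end. No bond breaks outright in the drawing. C6-N7 is a double bond in the product, and C4-C8 drops to a single bond. The formal charges on N2 and N7 are gone from `CC(=O)N[C@@H:4]1[C:6](C(F)(F)F)=[N:7][N:2](C)[CH2:8]1`, where C4, C6, N7, N2 and C8 make up a five-membered ring. C4 is a stereocentre there, drawn with one configuration.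

A barrier is counted from the separated molecules; barriers are told in electronic energy, at B3LYP-D3(BJ)/def2-SVP; a solvent model enters by single points alone, on the geometries optimised in the gas phase. For this step a barrier of 3.0 kcal/mol in the gas phase stands beside one of 4.1 kcal/mol in a conductor-like polarizable continuum model of toluene: a change of +1.1 kcal/mol. Taking the 217 counted steps of the class together, a median shift of +1.2 kcal/mol is found, and a span of +0.8 kcal/mol to +1.7 kcal/mol for eight of ten; this step is one of the counted; it lies within that span. With a further step of the class in view, add 1.2 kcal/mol to the value in the gas phase, and the result estimates that step's barrier in the conductor-like model of toluene; the margin that goes with the estimate is 0.5 kcal/mol (so far does the span reach from its median); the margin is on the shift alone, not on how true the continuum model is. This step's barrier by the rule is 3.0 kcal/mol plus 1.2 kcal/mol, which is 4.2 kcal/mol, while the conductor-like model of toluene gives 4.1 kcal/mol; the gap, 0.1 kcal/mol, lies inside the margin; the barrier in the gas phase, left as it is, lies 1.1 kcal/mol from the value computed in the conductor-like model of toluene.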